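The bonds to make and the bonds to break are the whole job here, and the drawing gives them: `Fc1ccc([N:9]=[N+:2]=[N-:3])cc1.O=[N+]([O-])[CH:4]=[CH2:7]>>O=[N+]([O-])[C@@H:4]1[N:3]=[N:2][N:9](c2ccc(F)cc2)[CH2:7]1`. On the left stands an aryl azide, a chain of three nitrogens, N9, N2 and N3, with N9 attached to a benzene ring and N3 at the free end. That ring carries one fluorine, on the carbon opposite the one that holds N9. The azide is drawn with a positive charge on N2 and a negative charge on N3. Its reaction partner is nitroethene, an alkene of two carbons. C4 carries the nitro group and one hydrogen, and C7 is the methylene end, with two hydrogens. No bond is drawn as breaking outright, and no atom leaves. Two new bonds join the two molecules: N9-C7 forms between the aryl-bearing nitrogen and the methylene end, and N3-C4 forms between the free end of the azide and the nitro-bearing carbon. The double bond C7-C4 drops to a single bond, and so does the double bond N9-N2. New in the product is a five-membered ring of three nitrogens and two carbons, with a double bond between N2 and N3, and C4 is now a stereocentre that bears the nitro group, one hydrogen, N3 and C7. 33 reactions that we have computed ourselves make up a card (a summary in numbers, counted over reactions of one class) of this reaction's class: each is, as drawn, a 1,3-dipolar cycloaddition of an azide to an alkene; they all pair an azide with a monosubstituted alkene; where a reaction has more than one path, the card counts the one that bonds the substituted carbon of the alkene to the terminal nitrogen of the azide. Electronic energies throughout, at ωB97M-V/def2-TZVP//B3LYP-D3(BJ)/def2-SVP in the gas phase; barriers are measured from the separated molecules. The card's median barrier is 18.4 kcal/mol, and eight of ten of its barriers lie between 16.0 kcal/mol and 23.8 kcal/mol. On its own members, one left out at a time, the card's estimate errs by 2.7 kcal/mol on the mean and stays within two kcal/mol for 45% of them. For this reaction, left out of the count, the card says 18.5 kcal/mol. The barrier that the calculation finds for this reaction is 14.8 kcal/mol. The range of eight in ten of the card's barriers has this one under its lower end. By 3.7 kcal/mol the estimate is too high: a miss larger than the card's mean error, 2.7 kcal/mol. At the saddle point, eight of ten of the card's reactions show N9-C7 at 2.03 Å to 2.17 Å; estimate 2.11 Å, calculation 2.01 Å; eight of ten of the card's reactions show N3-C4 at 2.13 Å to 2.25 Å; estimate 2.19 Å, calculation 2.20 Å. Which of the two forming bonds is the longer, the estimate has right: N3-C4.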